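Start with the bonds that have to be made and broken, class, and keep the reaction in front of you: `ClC(Cl)(Cl)[C:8](=[NH:5])[O:7][CH2:2]/[CH:4]=[CH:1]/c1ccccc1>>ClC(Cl)(Cl)[C:8]([NH:5][C@H:1](c1ccccc1)[CH:4]=[CH2:2])=[O:7]`. N5-C1 forms and O7-C2 breaks, and those are the only two bonds that appear or vanish outright.

What do you see on the left? C8 carries the trichloromethyl group, a double bond to N5 and a single bond to O7. O7 is joined to the methylene carbon C2, C2 is joined to C4, and C4 is joined by a double bond to C1, which carries the phenyl ring. Now count along that chain: N5, C8, O7, C2, C4, C1. That makes six atoms, and the new bond joins the two atoms at its ends.

What about the remaining bonds? C8-O7 rises to a double bond and N5-C8 drops to a single bond, so the carbon-nitrogen double bond gives way to an amide group. In the same step, C2-C4 rises to a double bond and C4-C1 drops to a single bond. C2 and C4 now make up a vinyl group, with C2 as its methylene end.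

And where does each atom stand on the right? N5 holds one hydrogen and is bonded to C8 and C1. O7 is a carbonyl oxygen, bound to C8 alone. C1 carries a hydrogen, the phenyl ring, the vinyl group and N5, four different groups, so it is a stereocentre, drawn with one configuration. At the saddle point of this step the reacting atoms form a ring of six atoms, a chair.

How high is the pass over that chair?

Each number in a solvent rests on single points at the gas-phase geometries, in electronic energy at B3LYP-D3(BJ)/def2-SVP, and is set against the gas phase; the barrier is counted from the minimum at the reactant end of the path; up to 0.5 kcal/mol counts as about the same. For this step the calculation gives a barrier of 28.5 kcal/mol in the gas phase. For acetonitrile, the conductor-like model lowers the barrier by 2.8 kcal/mol; SMD lowers it by 2.4 kcal/mol. For toluene, the conductor-like model lowers the barrier by 1.5 kcal/mol; SMD lowers it by 0.9 kcal/mol. Of the two solvents in the conductor-like model, acetonitrile gives the lower barrier, by 1.3 kcal/mol. By charge is meant the IAO charge. The labelled atoms are N5, the nitrogen on C8; C8, the carbon bearing the trichloromethyl group; O7, the oxygen on C8; and C2, C4 and C1, the three carbons of the chain that ends at the phenyl ring; the bonds that change at them are N5-C1, O7-C2, C8-O7, N5-C8, C2-C4 and C4-C1. At the transition state the labelled atoms bear about as much charge, signs aside, as at the reactant end of the path. Of every 100 steps computed alike whose labelled atoms bear about as much charge, signs aside, at the transition state, acetonitrile in the conductor-like model lowers the barrier in 51, leaves it about the same in 33 and raises it in 16: this step is one of the 51 with the lower barrier; in SMD acetonitrile lowers this step's barrier.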